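`C[CH:2]([CH:6]=O)[CH2:8][N:1](N)N`

A ring of four reacting atoms, C2, C6, N1 and C8, stands at the saddle point of the step `C[CH:2]([CH:6]=O)[CH2:8][N:1](N)N>>C[CH:2]=[CH2:8].N[N:1](N)[CH:6]=O`. Sorted by what happens to the bonds, this step stands with steps that start from one molecule, from two public data sets, recomputed at one level, in which likewise a carbon-nitrogen bond forms, a carbon-carbon bond breaks, a carbon-nitrogen bond breaks and a carbon-carbon single bond becomes a double bond. Of a structure only the changing bonds, and which of them have an atom in common, decide on membership; 10 non-hydrogen atoms is the largest member's size. The reactant is one open-chain molecule, an aldehyde. Its formyl carbon C6 bears the carbonyl oxygen and one hydrogen and is attached to C2, which also bears a methyl group and one hydrogen. The fourth substituent on C2 is the methylene carbon C8, and C8 is bonded to N1. N1 is the central atom of a chain of three nitrogens and carries an amino group on each side. All three species are drawn neutral. C2-C6 breaks and C8-N1 breaks, which detaches the hydrocarbon part of the molecule from the formyl group and from the nitrogens. C2-C8 rises to a double bond, and the hydrocarbon is propene, with C2 bearing the methyl group and one hydrogen and C8 a methylene end. N1-C6 forms, and the second product is a formamide in which N1 bears the formyl group and the two amino groups. One level throughout, B3LYP-D3(BJ)/def2-SVP, gas phase, geometries and harmonic frequencies included; in this class one molecule passes through the saddle point; each barrier is taken from the minimum at the reactant end of the path. Vibrations keep half a quantum each even at absolute zero: the zero-point energy; its change on the way to the saddle point goes into the barrier. This step's barrier: 53.2 kcal/mol in electronic energy, 50.9 kcal/mol with zero-point energy; the correction is -2.3 kcal/mol. The class is counted over 387 steps: their median correction is -2.6 kcal/mol, and four in five of them fall between -3.4 kcal/mol and -1.6 kcal/mol; the step told here lies inside that range. Taking 2.6 kcal/mol off the electronic barrier of each of these steps gave the one with zero-point energy to within 1.0 kcal/mol in at least four cases in five: the margin to keep. Applied here the rule yields 50.6 kcal/mol, the calculation 50.9 kcal/mol; that leaves 0.3 kcal/mol, which is inside the margin.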